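Start with what the drawings show. One partner is `[CH:8]#[N+:5][CH2-:7]`, a chain of three heavy atoms: C8 carries one hydrogen, N5 in the middle bears the formal positive charge, and C7 is a methylene end with the formal negative charge. The other partner is `C[C:9]1=[CH:6]C1`, a small carbon ring that holds a double bond between C9 and C6. C9 carries a methyl group, C6 carries only a hydrogen, and the remaining ring atom is a plain methylene group that takes no part in the bond changes.

The product is `C[C@@:9]12C[C@@H:6]1[CH2:7][N:5]=[CH:8]2`. Reading it against the two partners, two new bonds appear. C8-C9 forms, joining the end that bears one hydrogen to the methyl-bearing ring carbon. C7-C6 forms, joining the methylene end to the ring carbon that has the hydrogen. The reacting atoms C8, N5, C7, C6 and C9 make a ring of five atoms. The small carbon ring of the second partner stays on in the product, fused to the new ring. C9-C6 drops to a single bond. In the drawn product N5 is doubly bonded to C8 and singly bonded to C7, and both formal charges are gone.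

The two ends of the double bond are dressed differently, methyl on one side and hydrogen on the other. That leaves several things open. Do the two new bonds close together or one after the other? Where along the path does the top of the climb lie? How high is it?

Two conventions come ahead of the numbers. For energies, unless something else is named, an energy here is an electronic energy at B3LYP-D3(BJ)/def2-SVP in the gas phase, and a barrier is counted from the complex of the two partners. For the bonds, the bond orders are of Wiberg's kind, in the IAO basis.

The place to look at the reactant end is the pair of gaps between the partners, C8 to C9 and C7 to C6. The calculation gives that 3% into the stretch of the path in which the bonds change, the electronic energy at B3LYP-D3(BJ)/def2-SVP in the gas phase stands at 4.3 kcal/mol above the complex of the two partners; C8-C9 is 2.76 Å long (bond order 0.06), C7-C6 is 2.77 Å long (0.06).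

Next comes the top of the climb. How high is it? The calculation gives a barrier of 7.0 kcal/mol in electronic energy above the complex of the two partners at B3LYP-D3(BJ)/def2-SVP in the gas phase. A second treatment on the same geometry gives a barrier of 8.1 kcal/mol in electronic energy above the complex of the two partners at ωB97M-V/def2-TZVP//B3LYP-D3(BJ)/def2-SVP in the gas phase. As for its place, the transition state comes at 25% of the stretch of the path in which the bonds change.

What about the question raised by the methyl group on one alkene carbon and the hydrogen on the other? By the calculation, along the path C7-C6 and C8-C9 change together.

What remains is the product end, where the same two distances and their bond orders are again the things to read, alongside the energy. There the calculation gives that 97% into the stretch of the path in which the bonds change, the electronic energy at B3LYP-D3(BJ)/def2-SVP in the gas phase stands at -74.1 kcal/mol above the complex of the two partners; C8-C9 is 1.67 Å long (bond order 0.93), C7-C6 is 1.71 Å long (0.94).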